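Let us start with the bonds you have to make and break, and you read them off the reaction as drawn: `C[C:6](=[CH2:3])[N-:5][N+:2]#[C:4]c1ccncc1>>C[C:6]1=[N:5][N:2]=[C:4](c2ccncc2)[CH2:3]1`. As drawn, from left to right, this step is a 1,5-electrocyclisation of an N-vinyl nitrile imine.

What do you have on the left? An open chain with C3, C6, N5, N2 and C4 in a row, C3 doubly bonded to C6, C4 triply bonded to N2, and a formal charge on each nitrogen, minus on N5 and plus on N2. What do you have on the right? A neutral molecule with a five-membered ring made of those same five atoms, two of them adjacent nitrogens. Which bond is new? C4-C3 forms, and it closes the ring. Which bond is gone? None breaks outright; the change lies in the bond orders as drawn. C6-C3 drops to a single bond. C4-N2 drops to a double bond. N5-C6 rises to a double bond. What sits at the reacting atoms? C3 carries two hydrogens on both sides. C4 carries a pyridine ring, joined through the carbon opposite the ring nitrogen. C6 carries a methyl group.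

The geometries come from B3LYP-D3(BJ)/def2-SVP and stay the same at both levels; a reaction energy is the difference between the reactant and the product, each at its lowest located minimum; the comparison is of electronic energies in the gas phase. This step's reaction energy reads -38.3 kcal/mol at B3LYP/def2-SVP and -40.3 kcal/mol at B3LYP-D3(BJ)/def2-SVP: a shift of -2.0 kcal/mol. Among the 133 steps counted for this class, the same change of level shifts the reaction energy by -1.5 kcal/mol in the median, by -2.1 kcal/mol to -0.7 kcal/mol in eight of ten; this step, one of those counted, lies inside that span. As to a further step of the class, the class's rule gives its reaction energy at B3LYP-D3(BJ)/def2-SVP as the one at B3LYP/def2-SVP less 1.5 kcal/mol, with a margin of 0.8 kcal/mol (how far the span above reaches from its median); such a margin covers the move from one level to the other and says nothing of the error left at the second. For this step the rule yields -38.3 kcal/mol less 1.5 kcal/mol, that is -39.8 kcal/mol; the calculation at B3LYP-D3(BJ)/def2-SVP has -40.3 kcal/mol; the difference, 0.5 kcal/mol, is inside the margin. With the geometries unchanged, a better level, ωB97M-V/def2-TZVP, gives this step a reaction energy of -52.1 kcal/mol.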